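The reactant side as drawn holds two molecules, `C[Si](C)(C)[N:3]=[N+:5]=[N-:7]` and `C[C:1](C=O)=[CH2:8]`: an azide whose chain of three nitrogen atoms hangs on a trimethylsilyl group, and an aldehyde whose carbon-carbon double bond bears a methyl group and ends in a methylene group. The product `C[Si](C)(C)[N:3]1[N:5]=[N:7][C@:1](C)(C=O)[CH2:8]1` is a ring of five atoms. Two bonds form, N3-C8 and N7-C1. In the calculation, where the path begins, the two partners lie side by side in one complex.

Reactant end of the path, transition state, product end: in that order, the labelled atoms' IAO charges, at B3LYP-D3(BJ)/def2-SVP, in e: N3 -0.51, -0.40, -0.35; N5 0.35, 0.21, -0.01; N7 -0.26, -0.18, -0.23; C8 -0.24, -0.21, -0.18; C1 -0.03, -0.07, 0.05. N5 is the middle nitrogen of the azide chain, drawn with a formal positive charge between its two nitrogen neighbours, and on the way to the transition state N5 has become more negative by 0.14 e: the largest such shift among the labelled atoms. N3 is the nitrogen bonded to silicon, the azide end that meets the methylene carbon, and the largest shift toward positive charge among the labelled atoms on the way to the transition state is N3's: 0.11 e.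

Bond by bond, the Wiberg order (IAO basis, at B3LYP-D3(BJ)/def2-SVP) at the reactant end of the path, the transition state, the product end: N3-C8 0.01, 0.47, 0.97; N7-C1 0.00, 0.30, 0.95; N3-N5 1.61, 1.43, 1.22; C8-C1 1.84, 1.41, 0.98; N5-N7 2.24, 2.12, 1.76. N3-C8 joins the silylated nitrogen to the methylene carbon, while N7-C1 joins the terminal nitrogen to the alkene carbon that carries the methyl and the formyl group; of the bonds that form or break, N3-C8, which forms, has come furthest at the transition state, 48% of its change in bond order, and N7-C1, which forms, least, 31%. Over the bonds that form or break (N3-C8 and N7-C1), and not over those that only change their order, the synchronicity at the transition state comes to 0.79; at 1 all of them would have gone through the same share of their change in bond order. Added up over the changing bonds that end at one atom, the Wiberg orders at the reactant end of the path, at the transition state and at the product end come to: N5 (N3-N5 and N5-N7): 3.85, 3.55, 2.98, at the transition state neither lowest nor highest by as much as 0.10; N3 (N3-C8 and N3-N5): 1.62, 1.90, 2.19, at the transition state neither lowest nor highest by as much as 0.10. For the ring of five reacting atoms at the transition state, with the aldehyde's carbonyl group s-cis to the reacting carbon-carbon double bond, the computed result is a barrier in electronic energy above the separated molecules at ωB97M-V/def2-TZVP//B3LYP-D3(BJ)/def2-SVP in the gas phase that comes to 20.8 kcal/mol.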